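The reactant `[H]/N=[C:2](\N)[N:1](C)/[C:9](N)=[CH:6]\C` can be read directly from its drawing. N1 bears a methyl group and is bonded to two carbons, C2 and C9. C2 is the carbon of an amidine unit, with an imino nitrogen and an amino group on it. C9 bears an amino group of its own and is doubly bonded to C6, which bears one hydrogen and a methyl group. In both products C2 has left N1 and is attached to C6. The bond N1-C2 breaks and the bond C2-C6 forms. The bond C9-C6 drops to a single bond. The bond N1-C9 rises to a double bond. The four reacting atoms form a ring of four atoms at each saddle point.

The bonds that change are the same in the two channels, and the fork lies in the product drawn. Channel 2 gives `[H]/N=[C:2](\N)[CH:6](C)/[C:9](N)=[N:1]/C` and channel 1 gives `[H]/N=[C:2](\N)[C@@H:6](C)/[C:9](N)=[N:1]\C`; the two drawings differ in the arrangement about the new double bond between C9 and N1.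

The forecaster mistakenly pictured a cyclic array of six centres in a chair-like shape, though the drawn bond changes involve only the four atoms N1, C2, C6 and C9. It reasoned that the methyl group on N1 would sit away from the migrating amidine fragment in channel 2. It thought that channel 1 would push this methyl group toward the region of the forming bond and toward the methyl group on C6. The forecaster expected that channel 2 would have the lower barrier, and it expected that channel 1 would lie above it by a small gap.

How far have the changing bonds come at each saddle point? On the measure used, bond orders are Wiberg bond orders in the IAO basis, at B3LYP-D3(BJ)/def2-SVP on the data set's geometries. In channel 2, C2-C6 has made 33% of its change in bond order at the transition state of channel 2, and N1-C2 has made 25% of its change in bond order. In channel 1, C2-C6 has made 48% of its change in bond order at the transition state of channel 1, and N1-C2 has made 29% of its change in bond order. For channel 1 the calculation adds that C2-C6 is further along than N1-C2 at the transition state of channel 1. On where the saddle points stand, the transition state is early in both channels.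

For the energies, the level is B3LYP-D3/TZVP in the gas phase and the energies are given in electronic energy, unless something else is named; a barrier is counted from the reactant as the data set optimised it on its own. The energies are the RGD1 data set's own, at B3LYP-D3/TZVP; the set assigned each saddle point to its reaction with a trained classifier and reports no path followed from any of them at a DFT level; bond orders and charges are ours, at B3LYP-D3(BJ)/def2-SVP on the data set's geometries. On the two product sides the calculation gives that the reaction energy in electronic energy at B3LYP-D3/TZVP in the gas phase (between the molecules of the two sides, each as the data set optimised it on its own) on channel 1, -11.3 kcal/mol, and that on channel 2, -11.3 kcal/mol, are about the same. On the two barriers, the blind forecast that channel 2 would have the lower barrier does not hold: the barrier in electronic energy at B3LYP-D3/TZVP in the gas phase (above the reactant as the data set optimised it on its own) on channel 2, 55.4 kcal/mol, is higher than that on channel 1, 50.1 kcal/mol. The calculation gives that the barrier in electronic energy at B3LYP-D3/TZVP in the gas phase (above the reactant as the data set optimised it on its own) of channel 2 lies 5.3 kcal/mol above that of channel 1, and channel 1 is favoured over channel 2, of the channels that the data set holds from this reactant. On the size of the gap, the blind forecast of 3.0 kcal/mol for the gap by which channel 2 would lie below the other, both barriers taken in electronic energy at B3LYP-D3/TZVP in the gas phase (above the reactant as the data set optimised it on its own), came out 8.3 kcal/mol too large.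

What sets the two transition states apart can be asked one bond at a time. For the breaking bond the calculation gives that the share of its change in bond order that N1-C2 has made at the transition state of channel 1, 29%, and that at the transition state of channel 2, 25%, are about the same. For the evenness of the bond changes it gives that the synchronicity at the transition state of channel 2, 0.87, is larger than that at the transition state of channel 1, 0.75. Does the share of change in the forming bond go along with the barrier here? In this pair the lower barrier in electronic energy at B3LYP-D3/TZVP in the gas phase goes with the larger share of its change in bond order that C2-C6 has made at the transition state.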